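In `CC(=O)OC[C:9]#[N+:3][N-:5][CH:7]=[CH2:4]>>CC(=O)OC[C:9]1=[N:3][N:5]=[CH:7][CH2:4]1` one bond has to be made, C9-C4, and none has to be broken outright: the remaining changes are changes of bond order. As drawn, from left to right, this step is a 1,5-electrocyclisation of an N-vinyl nitrile imine.

The reactant `[CH2:4]=[CH:7][N-:5][N+:3]#[C:9]COC(C)=O` is an open chain. At one end of its reacting part stands C9, which bears an acetoxymethyl group: a methylene carbon joined through oxygen to an acetyl group. C9 is triply bonded to N3, which carries a formal positive charge. N3 is singly bonded to N5, which carries a formal negative charge. N5 holds the vinyl group, with C7 as its inner carbon, bearing one hydrogen, and C4 as its terminal methylene carbon, bearing two. The reacting chain runs C9, N3, N5, C7, C4: five atoms, with C9 and C4 at its two ends. The ester group stands outside that chain, and none of its bonds is among those that change.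

The two ends of the chain meet, and C9-C4 is the new bond that closes the ring. C9-N3 goes from the triple bond as drawn to a double bond. C7-C4 drops to a single bond. N5-C7 rises to a double bond. N5-N3 is drawn as a single bond on both sides.

The product `CC(=O)OC[C:9]1=[N:3][N:5]=[CH:7][CH2:4]1` is neutral and holds a five-membered ring of C9, N3, N5, C7 and C4. C9 keeps the acetoxymethyl group, and C4 is now a ring methylene carbon between C9 and C7.

The geometries come from B3LYP-D3(BJ)/def2-SVP; the barriers, electronic energies in the gas phase, count from the reactant at its lowest located minimum. Between B3LYP-D3(BJ)/def2-SVP and B3LYP-D3(BJ)/def2-TZVP this step's barrier moves by -0.8 kcal/mol: from 16.6 kcal/mol to 15.8 kcal/mol. The class's own record, 99 steps computed alike: a median move of -1.2 kcal/mol, eight of ten from -1.5 kcal/mol to -0.8 kcal/mol: this step lies at the upper edge of that span. What to allow for on a next step of this class computed alike: 0.4 kcal/mol around the barrier at B3LYP-D3(BJ)/def2-SVP with the class's median added, as in eight of ten or more of these steps. For this step the sum is 15.4 kcal/mol and the barrier at B3LYP-D3(BJ)/def2-TZVP 15.8 kcal/mol: 0.4 kcal/mol apart, within the allowance; taken as it is, the barrier at B3LYP-D3(BJ)/def2-SVP misses that at B3LYP-D3(BJ)/def2-TZVP by 0.8 kcal/mol; this step is itself among the 99 steps counted.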